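A: Start with what is drawn: `C1CC([CH2:5]/[CH:10]=[CH:3]\[CH:11]=[CH:2]/[CH:8]=[CH2:9])C1>>C1CC(/[CH:5]=[CH:10]/[CH:3]=[CH:11]\[CH:2]=[CH:8]/[CH3:9])C1`. C5 is the saturated carbon. It carries H5, a cyclobutyl ring and the chain, and C9 is the methylene end of that chain.

B: And the other member?

A: `[CH2:9]=[CH:8]/[CH:2]=[CH:11]\[CH:3]=[CH:10]/[CH2:5]c1ccc(C#N)cc1` has the same chain, with a 4-cyanophenyl group on C5 in place of the cyclobutyl ring. The one change sits on C5 itself, an atom that loses a bond.

B: What must happen along the chain?

A: H5 moves from C5 to C9. H5-C5 breaks and H5-C9 forms. C5-C10 rises to a double bond, and so do C3-C11 and C2-C8. C10-C3 drops to a single bond, and so do C11-C2 and C8-C9.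

B: What would one expect of the group on C5, from the structures alone?

A: The forecaster reasoned that a group able to take up delocalization should help at the transition state. It expected the 4-cyanophenyl ring to conjugate with the forming double bond at C5. The cyano group should then spread the developing charge over the ring and onto the nitrile. The forecaster judged that the saturated cyclobutyl ring would offer no such conjugation. It expected the 4-cyanophenyl member to have the lower barrier, and it guessed a size for the gap between the two. Unless something else is named, an energy here is an electronic energy at ωB97M-V/def2-TZVP on geometries from B3LYP-D3(BJ)/def2-SVP in the gas phase, and a barrier is counted from the reactant at its lowest located minimum. The blind forecast that the 4-cyanophenyl member would have the lower barrier holds: the barrier in electronic energy above the reactant at its lowest located minimum at ωB97M-V/def2-TZVP//B3LYP-D3(BJ)/def2-SVP in the gas phase for the cyclobutyl member, 26.9 kcal/mol, is higher than that for the 4-cyanophenyl member, 24.9 kcal/mol.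

B: And the size of that gap?

A: The blind forecast of 3.0 kcal/mol for the gap by which the 4-cyanophenyl member would lie below the other, both barriers taken in electronic energy above the reactant at its lowest located minimum at ωB97M-V/def2-TZVP//B3LYP-D3(BJ)/def2-SVP in the gas phase, came out 1.0 kcal/mol too large, which counts as a hit.

B: Put the two members side by side.

A: In the calculation, the barrier in electronic energy above the reactant at its lowest located minimum at ωB97M-V/def2-TZVP//B3LYP-D3(BJ)/def2-SVP in the gas phase of the 4-cyanophenyl member lies 2.0 kcal/mol below that of the cyclobutyl member.

B: Now the two transition states. What happens at C5, the atom that carries the group?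

A: By bond order is meant the Wiberg bond order in the IAO basis, by charge the IAO charge, at B3LYP-D3(BJ)/def2-SVP. At the transition state of the cyclobutyl member, H5-C5 and H5-C9 are about equally far along, and H5-C5 and H5-C9 are about equally far along at the transition state of the 4-cyanophenyl member.

B: And H5 with its two termini, member against member?

A: The two members are about the same in the share of its change in bond order that H5-C9 has made, the share of its change in bond order that H5-C5 has made, the charge on H5, the charge on C5 and the charge on C9, all at the transition state. The transition state is central in both members.

B: Where does each step end?

A: The reaction energy in electronic energy between the separate, relaxed molecules of the two sides at ωB97M-V/def2-TZVP//B3LYP-D3(BJ)/def2-SVP in the gas phase for the cyclobutyl member, -2.7 kcal/mol, is higher than that for the 4-cyanophenyl member, -4.7 kcal/mol.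

B: One more pair of barriers, from the method that gave the geometries?

A: The barrier in electronic energy above the reactant at its lowest located minimum at B3LYP-D3(BJ)/def2-SVP in the gas phase for the cyclobutyl member, 20.7 kcal/mol, is higher than that for the 4-cyanophenyl member, 17.9 kcal/mol.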